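Groups at and next to the reacting atoms, straight off the drawing: `C[C:6]1=[CH:9][CH2:11][CH:4]=[C:8](c2ccc([N+](=O)[O-])cc2)[CH2:10]1>>C[c:6]1[cH:9][cH:11][cH:4][c:8](-c2ccc([N+](=O)[O-])cc2)[cH:10]1.[H][H]`. The step drawn here, read from left to right, is a loss of dihydrogen from a cyclohexa-1,4-diene to an arene.

The reactant is a single molecule: a six-membered carbon ring with two double bonds, C9-C6 and C8-C4, and two methylene carbons between them, C11 and C10. C6 bears a methyl group. C8 bears a phenyl ring with a nitro group para to the bond that joins the two rings; that aryl group stands as drawn on both sides of the arrow. C10 is flanked by exactly these two substituted carbons, C6 and C8. C11 is flanked by C9 and C4, and each of those two bears one hydrogen and no group. The methyl and the aryl group both sit next to one reacting carbon, C10, and neither sits next to the other one, C11. C11 and C10 stand opposite each other across the ring.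

Each methylene carbon gives up one hydrogen: H11 from C11, H10 from C10. Two bonds break, H11-C11 and C10-H10, and one bond forms, H11-H10, between those two hydrogens. The second hydrogen on C11 and on C10 stays in place. The four ring bonds at the methylene carbons, C11-C9, C11-C4, C6-C10 and C10-C8, are single as drawn and gain double-bond character. C9-C6 and C8-C4 are double in the reactant and become ring bonds of the arene. New on the right are the benzene ring, with one hydrogen each on C11 and C10, and dihydrogen as a molecule of its own.

The geometries come from B3LYP-D3(BJ)/def2-SVP; the barriers, electronic energies in the gas phase, count from the reactant at its lowest located minimum. 51.0 kcal/mol at M06-2X/def2-TZVP, 50.1 kcal/mol at ωB97M-V/def2-TZVP: this step's barrier moves by -0.9 kcal/mol between the two. In its class, 73 steps computed alike, the same change comes to -0.7 kcal/mol in the median and to between -0.9 kcal/mol and -0.4 kcal/mol in eight of ten: this step lies at the lower edge of that span. A next step of this class computed alike: its barrier at M06-2X/def2-TZVP plus the class's median, give or take 0.3 kcal/mol, is what to expect at ωB97M-V/def2-TZVP: it held in eight of ten or more of these steps. This step's own sum, 50.3 kcal/mol, misses its barrier at ωB97M-V/def2-TZVP by 0.2 kcal/mol: within the allowance; with nothing added the two barriers lie 0.9 kcal/mol apart; this step is one of the 73 steps counted.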